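`C#[C:4][CH:8](C)[CH:7](C)[C:1](C)=O`

Four reacting atoms, C1, C4, C8 and C7, make up the ring at the saddle point of this step: `C#[C:4][CH:8](C)[CH:7](C)[C:1](C)=O>>C/[CH:8]=[CH:7]\C.C#[C:4][C:1](C)=O`. I read the scheme the way I read any drawn reaction, by following the atoms. In the reactant, C1 is the carbonyl carbon and carries a methyl group. It is joined to C7, which carries a methyl group of its own and is joined to C8. C8 also has a methyl group, and it holds the alkyne through C4. The new bond C1-C4 forms. C7-C1 breaks, and C8-C4 breaks. C7-C8 rises to a double bond. One molecule goes in, and two come out: the alkene `C/C=C\C` and the ketone `C#CC(C)=O`, which keeps its triple bond.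

How high is the pass for this change, what does the whole step cost, and how far do those numbers differ from level to level? The saddle point and the minima on both sides were optimised at B3LYP-D3(BJ)/def2-SVP, and every other level here is a single point on those geometries. Energies are given in electronic energy at B3LYP-D3(BJ)/def2-SVP in the gas phase, unless something else is named, and a barrier is counted from the minimum at the reactant end of the path. The calculation assigns this step a barrier of 80.3 kcal/mol in electronic energy above the minimum at the reactant end of the path at B3LYP-D3(BJ)/def2-SVP in the gas phase. For the whole step it has a reaction energy of 22.7 kcal/mol in electronic energy between the minima at the two ends of the path at B3LYP-D3(BJ)/def2-SVP in the gas phase.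

What do the single points give? Take B3LYP/def2-SVP to begin with, as its name stands closest to that of the geometry's level. The step has a barrier of 81.0 kcal/mol in electronic energy above the minimum at the reactant end of the path at B3LYP/def2-SVP//B3LYP-D3(BJ)/def2-SVP in the gas phase. Its two ends are separated by a reaction energy of 21.1 kcal/mol in electronic energy between the minima at the two ends of the path at B3LYP/def2-SVP//B3LYP-D3(BJ)/def2-SVP in the gas phase. Set against B3LYP-D3(BJ)/def2-SVP, B3LYP/def2-SVP//B3LYP-D3(BJ)/def2-SVP moves the barrier, counted from the minimum at the reactant end of the path, by 0.7 kcal/mol, which counts as about the same, both in electronic energy in the gas phase.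

Two levels remain, and each brings a new functional and a new basis set. Here the calculation assigns the step a barrier of 83.9 kcal/mol in electronic energy above the minimum at the reactant end of the path at M06-2X/def2-TZVP//B3LYP-D3(BJ)/def2-SVP in the gas phase. The two ends are separated by a reaction energy of 24.1 kcal/mol in electronic energy between the minima at the two ends of the path at M06-2X/def2-TZVP//B3LYP-D3(BJ)/def2-SVP in the gas phase. Set against B3LYP-D3(BJ)/def2-SVP, M06-2X/def2-TZVP//B3LYP-D3(BJ)/def2-SVP raises the barrier, counted from the minimum at the reactant end of the path, by 3.5 kcal/mol, both in electronic energy in the gas phase.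

The last of the four levels comes next. The pass now stands at a barrier of 84.2 kcal/mol in electronic energy above the minimum at the reactant end of the path at ωB97M-V/def2-TZVP//B3LYP-D3(BJ)/def2-SVP in the gas phase. The whole step comes to a reaction energy of 24.5 kcal/mol in electronic energy between the minima at the two ends of the path at ωB97M-V/def2-TZVP//B3LYP-D3(BJ)/def2-SVP in the gas phase. Set against B3LYP-D3(BJ)/def2-SVP, ωB97M-V/def2-TZVP//B3LYP-D3(BJ)/def2-SVP raises the barrier, counted from the minimum at the reactant end of the path, by 3.9 kcal/mol, both in electronic energy in the gas phase.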